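How far along its path does the saddle point of this azide and alkyne step lie, and does the step go with the others of its kind?

Start at the reactant end of the path, before any bond has started to change, and read the reaction as drawn: `Clc1ccccc1[N:9]=[N+:7]=[N-:1].C[C:3]#[C:2]Br>>C[c:3]1[n:1][n:7][n:9](-c2ccccc2Cl)[c:2]1Br`. The step drawn here, read from left to right, is a 1,3-dipolar cycloaddition of an azide to an alkyne.

Let us take the two molecules one at a time. The molecule on the left, `[N-:1]=[N+:7]=[N:9]c1ccccc1Cl`, is an aryl azide: a chain of three nitrogens, N9, N7 and N1, attached through N9 to a benzene ring. As drawn, N7 carries a formal positive charge, N1 carries a formal negative charge, and N9 carries no formal charge. The group on N9 is a chlorophenyl group, and its chlorine stands in the ortho position, on the ring carbon next to the one bonded to N9. The second molecule, `C[C:3]#[C:2]Br`, is a small alkyne. Its triple bond joins C3 and C2, C3 bears a methyl group, and C2 bears a bromine atom. Neither alkyne carbon has a hydrogen.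

Now match the ends of the chain to the ends of the triple bond. N9 forms a new bond to C2, and N1 forms a new bond to C3. The nitrogen that bears the aryl group is thus joined to the carbon that bears bromine, and the end nitrogen of the chain is joined to the carbon that bears the methyl group. Nothing breaks as drawn. C2-C3 starts as a triple bond and ends as a bond of the new ring, and N7-N1 also ends as a bond of that ring.

The product, `C[c:3]1[n:1][n:7][n:9](-c2ccccc2Cl)[c:2]1Br`, holds a five-membered ring of three nitrogens and two carbons. Walk round it and you meet C3, N1, N7, N9 and C2, and then C3 again. The methyl group is still on C3, the bromine is still on C2, and the chlorophenyl group is still on N9, while N1 and N7 bear no substituent. Bromine and the chlorophenyl group now stand on neighbouring ring atoms, C2 and N9. Those two new bonds, N9-C2 and N1-C3, are the ones to follow along the path.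

How far a bond has come means the share that it has made of its change in Wiberg bond order between the path's two ends; energies are electronic, at B3LYP-D3(BJ)/def2-SVP, in the gas phase, counted from the complex of the two partners. The step has a barrier of 21.8 kcal/mol and a reaction energy of -63.9 kcal/mol. The saddle point in numbers: N9-C2 2.24 Å (bond order 0.24) and N1-C3 2.17 Å (bond order 0.29). The 145 steps of its class, computed alike, have a median of 22% for how far the two forming bonds have come at the saddle point, and eight of ten lie between 21% and 24%; here it is 21% on the mean: this step lies at the lower edge of that span, within a point of its end. These steps split at their median reaction energy, -66.6 kcal/mol: the more downhill half has its saddle points at a median of 21%, the other half at 22%: within a point of each other: in this class the two halves do not part; this step is of the less downhill half. Beside two other classes computed alike, from the most downhill on, each with its median reaction energy and the median of how far the bonds have come at its saddle points: this step's own class, 145 steps: -66.6 kcal/mol, 22%; 251 steps of the kind a [2+2] cycloaddition of two ketenes to a 4-alkylidene beta-lactone (the diketene type): -30.8 kcal/mol, 33%; 509 steps of the kind a Cope rearrangement: -2.0 kcal/mol, 49%. Within 2 points of the median of this step's class: there lie eight of ten or more of its steps, and so much a next step of the class has to allow for.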